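`C[C:1]1(C)[CH:7]=[CH:9][CH:6]=[C:4](c2ccccc2)[S:5]1`

Student: How do I read the barrier of this ring opening, and what can I carry over to a further step?

Tutor: Begin with the groups at the reacting atoms. C1 is the saturated ring carbon, and it bears two methyl groups; its ring neighbours are S5 and C7. S5 is the one ring atom that is not carbon, and on its other side stands C4, which bears a phenyl group. The reaction as drawn is `C[C:1]1(C)[CH:7]=[CH:9][CH:6]=[C:4](c2ccccc2)[S:5]1>>C[C:1](C)=[CH:7]/[CH:9]=[CH:6]\[C:4](c1ccccc1)=[S:5]`.

The step drawn here, read from left to right, is a six-electron ring opening of a 2H-thiopyran, in which the bond from sulfur to the saturated ring carbon breaks, to an open-chain thiocarbonyl compound with a cis middle double bond.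

The six-membered ring of the reactant runs C1, C7, C9, C6, C4, S5, and C7, C9 and C6 each carry one hydrogen. The ring holds two double bonds, C7-C9 and C6-C4. S5-C1 breaks, the one bond lost in the step, and no new pair of atoms is joined. C7-C9 drops to a single bond, and C6-C4 drops to a single bond. C1-C7 rises to a double bond, C9-C6 rises to a double bond, and S5-C4 rises to a double bond. In the open chain, C1 is now a double-bonded carbon at one end, with its two methyl groups, and S5 at the other end is a terminal sulfur bonded to C4 alone.

B3LYP-D3(BJ)/def2-SVP for energies, geometries and harmonic frequencies alike, an ideal gas at 298.15 K and 1 atm; in this class one molecule passes through the saddle point, and barriers count from the reactant at its lowest located minimum. A free energy of activation holds more than the electronic barrier: the changes in zero-point energy and thermal enthalpy, and the entropy change times minus the temperature. -1.7 kcal/mol: that is the correction of this step, whose barrier is 24.7 kcal/mol in electronic energy and 23.0 kcal/mol in free energy. -0.4 kcal/mol is the entropy term by itself: translation and nearly all rotation of the single molecule carry through to the saddle point unchanged. Among 53 steps of this class the correction runs from -2.2 kcal/mol to -1.4 kcal/mol in four cases of five, with -1.6 kcal/mol as its median; the step told here lies inside that range. With 1.6 kcal/mol taken off, the electronic barrier met the barrier in free energy within 0.6 kcal/mol in at least four of five counted steps; the same serves for a further step of the class. On this step the rule predicts 23.1 kcal/mol, the calculation finds 23.0 kcal/mol, 0.1 kcal/mol away, inside the margin.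

How often such an estimate holds was counted on some computed cases of the class; for further cases it may hold less often.

This step's electronic barrier is better taken from ωB97M-V/def2-TZVP, which on the same geometries gives 32.5 kcal/mol.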